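Student: I have this one drawn step in front of me. What can I work out from it?

Tutor: Which bonds change here, how long are they at the saddle point, and how large is the barrier? Begin with the drawing: `CC(c1ccc(cc1)/C=C/C(=O)Nc1cc2OC[C@H](Oc2cc1)C[N:1](CO)CCC[CH2:8][Br:4])(C)C>>c1(cc2OC[C@H](Oc2cc1)C[N+:1]1(CCC[CH2:8]1)CO)NC(/C=C/c1ccc(cc1)C(C)(C)C)=O.[Br-:4]`

The drawing shows a cyclisation in which an amine displaces bromide from its own chain.

Read the left side closely. Three carbon groups sit on N1: a methylene joined to the stereocentre of the oxygen-containing ring, a hydroxymethyl group, and a four-carbon chain. The terminal methylene of that chain is C8, and it bears Br4. Now read the right side. N1 has four carbon neighbours and a formal positive charge, and bromide stands apart as an anion. The new ring in the product has five members. Comparing the two sides gives the list of changes: N1-C8 forms and C8-Br4 breaks. The amide, the alkene and the tert-butyl group lie outside that list.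

What do these two bonds look like in the three pictures? The reactant has C8-Br4 at 1.95 Å at the reactant end of the path. The computed saddle point shows lengths of 2.00 Å for N1-C8 and 2.58 Å for C8-Br4 at the saddle. The product has N1-C8 of length 1.52 Å at the product end of the path.

How much bonding do N1-C8 and C8-Br4 each have at the transition state? The Wiberg bond orders stem from GFN2-xTB. The transition state has a bond order of 0.36 for N1-C8 in the transition state and a bond order of 0.51 for C8-Br4.

Now for the energies. Behind energies and geometries stands OrbMol v2, which is a neural network potential. The measure is gas-phase electronic energy, from the minimum on the reactant side, except where stated. How high is the climb? The calculation finds a barrier of 29.1 kcal/mol. One initial conformer underlies the barrier.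

And what separates the two sides of the step? For that, the answer is a -4.3 kcal/mol reaction energy between the minima at either end, where the products remain together as an ion pair. The potential was fitted to ωB97M-V in def2-TZVPD.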